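`Br[C:6]#[N+:9][O-:8].C[C:3](C)=[CH:7]C=O>>C[C:3]1(C)[O:8][N:9]=[C:6](Br)[C@H:7]1C=O`

`Br[C:6]#[N+:9][O-:8].CC(=O)O[CH:7]=[C:3](C)C>>CC(=O)O[C@H:7]1[C:6](Br)=[N:9][O:8][C:3]1(C)C`

Read from left to right, both reactions drawn here are of one class: each is a 1,3-dipolar cycloaddition of a nitrile oxide to an alkene.

Same in the formyl member and the acetoxy member: the nitrile oxide. C6 carries bromine and is triple-bonded to N9, and N9 is bonded to O8, with the formal plus charge on N9 and the formal minus charge on O8. Same alkene core too: C3 carries two methyl groups and is double-bonded to C7, and C7 carries one hydrogen. Same bond changes in both members: two bonds form, C6-C7 and O8-C3, and no bond breaks as drawn. C7-C3 drops to a single bond, and C6-N9 is drawn triple on the left and double on the right. The one changed group sits directly on C7, an end of the new C6-C7 bond. In the formyl member it is a formyl group, joined through its carbon; in the acetoxy member it is an acetoxy group, joined through its ester oxygen. Each product is a five-membered ring running C3, O8, N9, C6, C7 and back to C3. Bromine stays on C6, the two methyl groups stay on C3, and the changed group stays on C7.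

The geometries come from B3LYP-D3(BJ)/def2-SVP for both levels; every barrier below is an electronic energy in the gas phase; the zero of both barriers is the separated molecules; which barrier is the lower is said only for gaps over 1.0 kcal/mol.

For the formyl member the barrier at B3LYP-D3(BJ)/def2-SVP is 5.5 kcal/mol, for the acetoxy member it is 6.6 kcal/mol; between the two lies a gap of 1.1 kcal/mol, the formyl member being the lower.

At ωB97M-V/def2-TZVP the barrier is 9.8 kcal/mol for the formyl member and 11.9 kcal/mol for the acetoxy member: the two lie 2.1 kcal/mol apart, and the formyl member has the lower barrier.

The barriers move by +4.3 kcal/mol for the formyl member and by +5.3 kcal/mol for the acetoxy member between B3LYP-D3(BJ)/def2-SVP and ωB97M-V/def2-TZVP; taken as the acetoxy member's barrier less the formyl member's, the gap is +1.1 kcal/mol at B3LYP-D3(BJ)/def2-SVP and +2.1 kcal/mol at ωB97M-V/def2-TZVP, a move of 1.0 kcal/mol.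

For the 781 pairs counted in this class, which 884 reactions make up, by size, the median move is 4.8 kcal/mol for a barrier and 0.3 kcal/mol for a gap, and eight gaps of ten move by 0.6 kcal/mol or less; 445 of the pairs have a gap that is called at B3LYP-D3(BJ)/def2-SVP: at ωB97M-V/def2-TZVP the order is kept in 409 of these, turned round in none and too close to call in 36; the count holds this pair too.

With a further pair of the class in view, the gap at B3LYP-D3(BJ)/def2-SVP carries over to ωB97M-V/def2-TZVP as it is, within 0.6 kcal/mol in eight cases of ten; a single barrier is another matter: its median move, 4.8 kcal/mol, is at least twice the gap's, 0.3 kcal/mol; none of these numbers says how accurate either level is.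

Here the gap moves by 1.0 kcal/mol and so lies beyond the 0.6 kcal/mol that eight of ten keep; the order of the two holds, with the formyl member the lower at B3LYP-D3(BJ)/def2-SVP as at ωB97M-V/def2-TZVP.

How often such an estimate holds was counted on some computed cases of the class; for further cases it may hold less often.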